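Student: What happens when cyclopropanol meets carbodiimide, and how high is the barrier of that step?

Tutor: The bonds change in a ring of six reacting atoms at the saddle point, and the reaction that forms this ring is drawn as `C1[CH2:6][CH:8]1[OH:4].N=[C:3]=[NH:1]>>[H]/N=[C:3](/[NH2:1])[CH2:6]C[CH:8]=[O:4]`. The steps of one class all share one pattern of changing bonds between the same elements; in this step a carbon-carbon bond forms, a hydrogen-nitrogen bond forms, a carbon-carbon bond breaks, a hydrogen-oxygen bond breaks, a carbon-oxygen single bond becomes a double bond and a carbon-nitrogen double bond becomes a single bond; the members are steps that start from two molecules, taken from a public data set and computed anew. Membership goes by the changing bonds and by which of them share an atom, not by what else the molecules bear; the largest member has 10 non-hydrogen atoms.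

One molecule, `[OH:4][CH:8]1C[CH2:6]1`, is cyclopropanol, a ring of three carbons. C8 bears one hydrogen and the hydroxyl group, made up of O4 and H4. C6 is a methylene carbon, bonded to C8 and to the third ring carbon, an unlabelled methylene. The other molecule, `N=[C:3]=[NH:1]`, is carbodiimide. C3 stands in its middle, with a double bond to N1 and a double bond to the unlabelled nitrogen, and each nitrogen bears one hydrogen. Both molecules are neutral as drawn.

C6-C8 breaks, so the three-membered ring opens. C6-C3 forms and links the ring's former methylene carbon to the central carbon of carbodiimide. O4-H4 breaks and N1-H4 forms, which places the hydroxyl hydrogen on N1. C8-O4 rises to a double bond, and C3-N1 drops to a single bond. The product, `[H]/N=[C:3](/[NH2:1])[CH2:6]C[CH:8]=[O:4]`, is an open chain with an aldehyde group at C8 at one end and an amidine at the other, where N1 is now an amino group with two hydrogens.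

In this class two molecules meet at the saddle point; level, geometries and harmonic frequencies: B3LYP-D3(BJ)/def2-SVP; ideal gases, 298.15 K, 1 atm each; barriers count from the separated molecules. To reach a free energy of activation the electronic barrier is corrected for zero-point energy, for thermal enthalpy and, through minus the temperature times its change, for entropy. In free energy the barrier of this step reads 50.2 kcal/mol, in electronic energy 38.5 kcal/mol: they differ by the correction, +11.7 kcal/mol. By itself the entropy term is +11.9 kcal/mol: two molecules that moved freely are one unit at the saddle point, and that motion is now vibration. In the 129 steps counted for this class the median correction is +11.1 kcal/mol, four in five from +9.9 kcal/mol to +12.4 kcal/mol; this step's correction lies inside that range. The rule to carry over: electronic barrier plus 11.1 kcal/mol gives the barrier in free energy, within 1.3 kcal/mol for at least four in five counted steps. 38.5 kcal/mol plus 11.1 kcal/mol makes 49.6 kcal/mol; computed: 50.2 kcal/mol; the gap, 0.6 kcal/mol, lies inside the margin. With the geometries unchanged, a better level, ωB97M-V/def2-TZVP, gives this step an electronic barrier of 48.0 kcal/mol.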